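Two bonds have to be made in `c1csc([C:3]#[N+:9][O-:4])c1.C[C:5]#[C:1]c1ccco1>>C[c:5]1[o:4][n:9][c:3](-c2cccs2)[c:1]1-c1ccco1`: C3-C1 and O4-C5. Nothing is drawn as broken outright. C3-N9 and C1-C5 are triple bonds on the left, and on the right both stand inside a new ring of five atoms. As drawn, from left to right, this step is a 1,3-dipolar cycloaddition of a nitrile oxide to an alkyne.

Reading the left side as a chemist at the bench reads a bottle label: C3 carries the thiophene ring, N9 holds the formal positive charge and O4 the formal negative one. On the alkyne, C5 carries the methyl group and C1 carries the furan ring. On the right, the methyl group therefore sits on the ring carbon bonded to O4, and the thiophene and furan rings stand on neighbouring ring carbons, C3 and C1.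

At the saddle point the reacting atoms form a ring of five atoms. That saddle point and the minima on both sides were optimised at B3LYP-D3(BJ)/def2-SVP in the gas phase, and every other level here is a single point on those same geometries. How high is the barrier for this pair? And how far does the number differ from one level to the next? The level is B3LYP-D3(BJ)/def2-SVP in the gas phase, the energies are given in electronic energy and a barrier is counted from the separated molecules, unless something else is named.

Two of the other levels change the basis set alone. Set against B3LYP-D3(BJ)/def2-SVP, B3LYP-D3(BJ)/6-31G(d)//B3LYP-D3(BJ)/def2-SVP lowers the barrier, counted from the separated molecules, by 2.2 kcal/mol; both barriers are in electronic energy in the gas phase. Set against B3LYP-D3(BJ)/def2-SVP, B3LYP-D3(BJ)/def2-TZVP//B3LYP-D3(BJ)/def2-SVP raises the barrier, counted from the separated molecules, by 2.6 kcal/mol; both barriers are in electronic energy in the gas phase. Two more keep the basis set of the geometry's own level and change the functional. Set against B3LYP-D3(BJ)/def2-SVP, PBE0-D3(BJ)/def2-SVP//B3LYP-D3(BJ)/def2-SVP moves the barrier, counted from the separated molecules, by 0.5 kcal/mol: the two values count as about the same; both barriers are in electronic energy in the gas phase. Set against B3LYP-D3(BJ)/def2-SVP, ωB97X-D/def2-SVP//B3LYP-D3(BJ)/def2-SVP raises the barrier, counted from the separated molecules, by 3.8 kcal/mol; both barriers are in electronic energy in the gas phase. The last level changes both parts of the name. Set against B3LYP-D3(BJ)/def2-SVP, M06-2X/def2-TZVP//B3LYP-D3(BJ)/def2-SVP raises the barrier, counted from the separated molecules, by 7.3 kcal/mol; both barriers are in electronic energy in the gas phase.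

Now the barriers themselves, in the same order. The geometry's own level returns a barrier of 10.3 kcal/mol in electronic energy above the separated molecules at B3LYP-D3(BJ)/def2-SVP in the gas phase. The first swap of basis set yields a barrier of 8.1 kcal/mol in electronic energy above the separated molecules at B3LYP-D3(BJ)/6-31G(d)//B3LYP-D3(BJ)/def2-SVP in the gas phase. The second yields a barrier of 12.9 kcal/mol in electronic energy above the separated molecules at B3LYP-D3(BJ)/def2-TZVP//B3LYP-D3(BJ)/def2-SVP in the gas phase. Swapping the functional brings a barrier of 10.8 kcal/mol in electronic energy above the separated molecules at PBE0-D3(BJ)/def2-SVP//B3LYP-D3(BJ)/def2-SVP in the gas phase. The other swap of functional brings a barrier of 14.1 kcal/mol in electronic energy above the separated molecules at ωB97X-D/def2-SVP//B3LYP-D3(BJ)/def2-SVP in the gas phase. With both parts of the name changed, the calculation gives a barrier of 17.6 kcal/mol in electronic energy above the separated molecules at M06-2X/def2-TZVP//B3LYP-D3(BJ)/def2-SVP in the gas phase.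

Then the other end of the step: how much energy separates the two starting molecules from `Cc1onc(-c2cccs2)c1-c1ccco1`, level by level? The geometry's own level returns a reaction energy of -78.8 kcal/mol in electronic energy between the separate, relaxed molecules of the two sides at B3LYP-D3(BJ)/def2-SVP in the gas phase. The first swap of basis set yields a reaction energy of -83.1 kcal/mol in electronic energy between the separate, relaxed molecules of the two sides at B3LYP-D3(BJ)/6-31G(d)//B3LYP-D3(BJ)/def2-SVP in the gas phase. The second yields a reaction energy of -73.1 kcal/mol in electronic energy between the separate, relaxed molecules of the two sides at B3LYP-D3(BJ)/def2-TZVP//B3LYP-D3(BJ)/def2-SVP in the gas phase. Swapping the functional brings a reaction energy of -86.5 kcal/mol in electronic energy between the separate, relaxed molecules of the two sides at PBE0-D3(BJ)/def2-SVP//B3LYP-D3(BJ)/def2-SVP in the gas phase. The other swap of functional brings a reaction energy of -86.0 kcal/mol in electronic energy between the separate, relaxed molecules of the two sides at ωB97X-D/def2-SVP//B3LYP-D3(BJ)/def2-SVP in the gas phase. With both parts of the name changed, the figure is a reaction energy of -78.7 kcal/mol in electronic energy between the separate, relaxed molecules of the two sides at M06-2X/def2-TZVP//B3LYP-D3(BJ)/def2-SVP in the gas phase. Outside that comparison, ωB97M-V/def2-TZVP, which benchmarks usually find more accurate, gives this step a barrier of 13.3 kcal/mol on the same geometries. ωB97M-V/def2-TZVP also gives this step a reaction energy of -84.6 kcal/mol, though it may overshoot there.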